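A: Take the first thought on seeing `FC(F)/[N:1]=[CH:8]/[CH:2]=[CH:6]\[O:3][SiH3:9]>>FC(F)[N:1](/[CH:8]=[CH:2]\[CH:6]=[O:3])[SiH3:9]`. The forecaster thought the silyl group would pass from O3 to N1 within the one molecule, while the double bonds of the chain would shift along with it.

B: What does the drawing itself show?

A: Si9 is bonded to O3 at one end of the chain. N1 at the other end carries the difluoromethyl group and a double bond to C8. The bond N1-Si9 forms and O3-Si9 breaks. C8-C2 rises to a double bond, and so does C6-O3. N1-C8 drops to a single bond, and so does C2-C6.

As drawn, from left to right, this step is a 1,5-shift of a silyl group from oxygen to nitrogen.

B: What did the forecaster make of silicon?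

A: The forecaster pictured silicon as pentacoordinate at the transition state, with O3 and N1 in the two apical positions. The forecaster reasoned that the cost would lie mainly in stretching the silicon-oxygen bond and bending the chain.

B: Which end of the path did it lean toward?

A: The forecaster assumed a silicon-oxygen bond to be stronger than a silicon-nitrogen bond, so the step would run uphill. The transition state should then lie on the product side, with N1-Si9 already formed to a good degree and O3-Si9 clearly lengthened.

B: And the group on nitrogen?

A: The forecaster thought the difluoromethyl group would pull electron density from N1 and weaken it as a donor toward silicon. That should raise the barrier and push the transition state later still. The forecaster concluded with one figure for the barrier and one distance for each silicon bond, and it judged both distances to be those of apical bonds in a late transition state.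

B: How high does the calculation put the climb?

A: First the convention: what follows is electronic energy at ωB97M-V/def2-TZVP on geometries from B3LYP-D3(BJ)/def2-SVP in the gas phase wherever nothing else is named, with each barrier counted from the minimum at the reactant end of the path. With the saddle point and the minima on both sides kept as optimised at B3LYP-D3(BJ)/def2-SVP, the barrier in electronic energy above the minimum at the reactant end of the path in the gas phase comes to 4.0 kcal/mol at B3LYP-D3(BJ)/def2-SVP, 3.8 kcal/mol at B3LYP-D3(BJ)/6-31G(d), 3.8 kcal/mol at M06-2X/6-31G(d), 3.7 kcal/mol at ωB97X-D/def2-SVP and 3.6 kcal/mol at ωB97M-V/def2-TZVP. The blind forecast of 27.0 kcal/mol for the barrier in electronic energy above the minimum at the reactant end of the path at ωB97M-V/def2-TZVP//B3LYP-D3(BJ)/def2-SVP in the gas phase lies 23.4 kcal/mol over the calculated value.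

B: And the energy of the whole step?

A: The step comes to a -1.6 kcal/mol reaction energy in electronic energy between the minima at the two ends of the path at ωB97M-V/def2-TZVP//B3LYP-D3(BJ)/def2-SVP in the gas phase.

B: What does a continuum add?

A: Going from the gas phase to the SMD (solvation model based on density) continuum model of acetonitrile at B3LYP-D3(BJ)/def2-SVP, in electronic energy, lowers the barrier, counted from the reactant at its lowest located minimum, by 1.4 kcal/mol. Going from the gas phase to the SMD (solvation model based on density) continuum model of toluene at B3LYP-D3(BJ)/def2-SVP, in electronic energy, moves the barrier, counted from the reactant at its lowest located minimum, by 0.6 kcal/mol, which counts as about the same.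

B: Now the geometry. What sort of point is the saddle?

A: It carries a single imaginary frequency of 241i cm-1.

B: And the bond to nitrogen?

A: The saddle point has N1-Si9 at 2.03 Å at the transition state. The forecast of 2.12 Å for N1-Si9 is 0.09 Å longer than the calculated value and counts as a hit. The path closes with N1-Si9 at 1.85 Å at the product end of the path.

B: The bond to oxygen?

A: The silyl group begins with O3-Si9 at 1.72 Å at the reactant end of the path, then stands with O3-Si9 at 1.85 Å at the transition state. The forecast of 1.96 Å for O3-Si9 is 0.11 Å longer than the calculated value and counts as a hit.

B: How far has each bond come?

A: For that we need the scheme: the bond orders are of Wiberg's kind, in the IAO basis and the charges are IAO charges, at B3LYP-D3(BJ)/def2-SVP. The two bonds at silicon show a bond order of 0.49 for N1-Si9 at the transition state and a bond order of 0.51 for O3-Si9. The chain carries a bond order of 1.51 for N1-C8 and a bond order of 1.33 for C8-C2. Beyond them come a bond order of 1.44 for C2-C6 and a bond order of 1.37 for C6-O3.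

B: And as progress along the path?

A: N1-Si9 has made 61% of its change in bond order, and O3-Si9 has made 40% of its change in bond order. At the transition state, O3-Si9 is less advanced than N1-Si9. Of the stretching of the two forming and breaking bonds in the imaginary mode, N1-Si9 makes up 60%.

B: Does the oxygen charge respond?

A: The oxygen atom has O3 with a charge of -0.52 e at the reactant end of the path, then O3 with a charge of -0.47 e at the transition state.

B: So where does the saddle point stand overall?

A: The calculation has a synchronicity of 0.79 at the transition state. On average the two forming and breaking bonds stand at 50% of their change in bond order at the transition state. The blind forecast that the transition state would be late does not hold: this is a central transition state.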